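When `[CH2-][N+]#Cc1ccccc1` meets `CC#CC(F)(F)F`, which way round do the two molecules join, and how high is the barrier each way?

Let us begin with what the drawing tells us. Label the atoms of the phenyl-bearing molecule as `c1ccc([C:3]#[N+:5][CH2-:1])cc1`. C3 carries the phenyl group and is triple-bonded to N5, which has a positive formal charge. N5 is also joined to C1, a methylene end with a negative formal charge. Now label the partner as `C[C:8]#[C:7]C(F)(F)F`. C8 carries the methyl group, C7 carries the trifluoromethyl group, and a triple bond joins them.

C1 and C3 are the two ends that need new partners, and C7 and C8 are the two carbons on offer. That allows two pairings, and in each of them two bonds form. Path 2 is `c1ccc([C:3]#[N+:5][CH2-:1])cc1.C[C:8]#[C:7]C(F)(F)F>>C[C:8]1=[C:7](C(F)(F)F)[C:3](c2ccccc2)=[N:5][CH2:1]1`, where C3-C7 forms and C1-C8 forms. The phenyl-bearing C3 then stands next to the trifluoromethyl-bearing C7 in the ring. Path 1 is `c1ccc([C:3]#[N+:5][CH2-:1])cc1.C[C:8]#[C:7]C(F)(F)F>>C[C:8]1=[C:7](C(F)(F)F)[CH2:1][N:5]=[C:3]1c1ccccc1`, where C3-C8 forms and C1-C7 forms. Here C3 stands next to the methyl-bearing C8, and the methylene C1 stands next to C7. Each product has a five-membered ring, with a double bond drawn between the two former alkyne carbons and another in place of the C3-N5 triple bond.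

Now take a forecaster who saw only these structures. The forecaster reasoned that C1 would be the nucleophilic end of the dipole, which is probably mistaken, as in a nitrile ylide like this one that end is usually the nitrile carbon, C3. It reasoned that C8, remote from the trifluoromethyl group, would be the electrophilic carbon of the alkyne. On those premises, the forecaster argued that the matched pairing should join C1 to C8 and C3 to C7. It thought that path 1 would leave the charge poorly placed at its transition state. The forecaster judged that bringing the phenyl and trifluoromethyl groups together would trim that preference and leave it standing. The forecaster expected that path 2 would have the lower barrier.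

Unless something else is named, barriers are counted from the separated molecules and given in electronic energy, in the gas phase, at ωB97M-V/def2-TZVP//B3LYP-D3(BJ)/def2-SVP. The blind forecast that path 2 would have the lower barrier does not hold: the barrier in electronic energy above the separated molecules at ωB97M-V/def2-TZVP//B3LYP-D3(BJ)/def2-SVP in the gas phase on path 1, 4.2 kcal/mol, and that on path 2, 4.4 kcal/mol, are about the same.

In the calculation, the barrier in electronic energy above the separated molecules at ωB97M-V/def2-TZVP//B3LYP-D3(BJ)/def2-SVP in the gas phase of path 2 and that of path 1 lie 0.2 kcal/mol apart, which counts as about the same. Path 1 and path 2 lie too close to name a winner.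

What do the two transition states look like, then? The charges are IAO charges and the bond orders are of Wiberg's kind, in the IAO basis, at B3LYP-D3(BJ)/def2-SVP. The transition state is early in both paths. Looking at the two forming bonds of each path, at the transition state of path 1, C3-C8 and C1-C7 are about equally far along, and C1-C8 and C3-C7 are about equally far along at the transition state of path 2. Comparing the paths as a whole, the two paths are about the same in the mean share of their change in bond order that the two forming bonds have made, the charge on C1 and the synchronicity, all at the transition state.

Next come the individual atoms. On the phenyl-bearing carbon, the charge on C3 at the transition state of path 2, 0.04 e, is more positive than that at the transition state of path 1, 0.01 e. For the two alkyne carbons, the computed structure of path 1 has a charge of 0.01 e on C8 at the transition state of path 1 and a charge of -0.17 e on C7. Path 2 has a charge of -0.16 e on C7 at the transition state of path 2 and a charge of -0.01 e on C8.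

Turning to the two products, the reaction energy in electronic energy between the separate, relaxed molecules of the two sides at ωB97M-V/def2-TZVP//B3LYP-D3(BJ)/def2-SVP in the gas phase on path 1, -97.6 kcal/mol, and that on path 2, -97.3 kcal/mol, are about the same.

For a second reading of the two barriers, the barrier in electronic energy above the separated molecules at B3LYP-D3(BJ)/def2-SVP in the gas phase on path 1, 1.3 kcal/mol, and that on path 2, 0.7 kcal/mol, are about the same.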